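The bonds to be made and broken are read from the step as drawn: `Cl[C:1]1=[CH:2][CH:8]=[CH:6]CC1.N#C[C:4]#[C:7]C#N>>N#C[C:4]1=[C:7](C#N)[C@@H:6]2CC[C@@:1]1(Cl)[CH:2]=[CH:8]2`. The step drawn here, read from left to right, is a Diels-Alder reaction with an alkyne as the dienophile. Two bonds form, C1-C4 and C6-C7, and each joins a carbon of the ring to a carbon of the alkyne. No pair of atoms bonded on the reactant side stands apart on the product side; what is lost is multiple-bond character. C1-C2 drops to a single bond, and C8-C6 drops to a single bond as well. C2-C8, the single bond between those two double bonds in the reactant, rises to a double bond. C4-C7 is a triple bond on the reactant side and a double bond on the product side. The first reactant is a six-membered carbon ring with two conjugated double bonds and a pair of methylene carbons. Its diene ends are unlike: C1 bears a chlorine atom and C6 a hydrogen atom. The second reactant is an alkyne in which C4 and C7 each bear a cyano group. The product is one bicyclic molecule with C1 and C6 as its bridgeheads, both drawn as stereocentres. Three two-carbon bridges link these bridgeheads: C2-C8, C4-C7 and the methylene pair. Both reaction energies are taken between the separate, relaxed molecules of the two sides, the reactant side's energy being taken off the product side's; a single level serves throughout, B3LYP-D3(BJ)/def2-SVP in the gas phase, for geometries and harmonic frequencies too; throughout this class two molecules become one; free energies are for ideal gases at 298.15 K, each species at 1 atm. This step has an electronic reaction energy of -51.1 kcal/mol; in free energy it stands at -35.0 kcal/mol: a correction of +16.1 kcal/mol. The entropy term alone comes to +13.7 kcal/mol: the product is one molecule where two moved and turned freely, and that motion is now vibration; zero-point energy and thermal enthalpy make up the other +2.4 kcal/mol of the correction. Across all classes, over 22,021 computed steps in which two molecules become one (none larger than 28 non-hydrogen atoms), the median of the corrections is +18.1 kcal/mol and four in five fall between +16.1 kcal/mol and +19.7 kcal/mol; so a step of no known class is estimated by its electronic reaction energy plus 18.1 kcal/mol, with 2.0 kcal/mol as the margin. The margin is too narrow for some kinds of joining, though, whose correction is only about 15 kcal/mol. The 121 steps counted for this class have their median correction at +16.6 kcal/mol, and four in five of the corrections lie between +15.6 kcal/mol and +19.0 kcal/mol; the step told here stands inside that range. On a further step of the class the estimate of the reaction energy in free energy is its electronic reaction energy plus 16.6 kcal/mol, give or take 2.4 kcal/mol, that range's farthest reach from its median; it is the correction's spread that the margin measures: how accurate the reaction energy is at this level is another matter. For this step the count of molecules alone leads to -33.0 kcal/mol, the calculation to -35.0 kcal/mol: a gap of 2.0 kcal/mol, inside the count's margin of 2.0 kcal/mol. By the class's rule the estimate is -51.1 kcal/mol plus 16.6 kcal/mol, or -34.5 kcal/mol: a gap of 0.5 kcal/mol to the computed -35.0 kcal/mol, inside that rule's margin of 2.4 kcal/mol; on this step the class's rule is the closer of the two.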